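At the reactant end of the path two separate molecules face each other: `[H]/N=[CH:7]/[C:4](=C)C`, in which the imine carbon C7 is joined to the alkene carbon C4, and hydrazine, `N[NH2:1]`, whose nitrogen N1 carries the hydrogen H1. The products are `C=[CH:4]C` and `[H]/N=[CH:7]/[NH:1]N`. Reading one side against the other gives the full list of events. C7-N1 forms and C4-H1 forms; N1-H1 breaks and C4-C7 breaks. The imine carbon exchanges its carbon substituent for a hydrazine nitrogen, and the departing carbon takes up the hydrogen that the nitrogen gives away. The four reacting atoms, N1, H1, C4 and C7, make up a ring of four atoms at the transition state.

The drawn structures leave several matters open. Do the four bonds change together or one after the other? Where on the path does the transition state lie? How high is the barrier for an exchange through so small a ring?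

Two conventions are needed for what comes next: bond orders are Wiberg bond orders in the IAO basis, and what follows is electronic energy at B3LYP-D3(BJ)/def2-SVP in the gas phase wherever nothing else is named, with each barrier counted from the complex of the two partners.

The place to look at the outset is the contact between the hydrazine nitrogen and the imine carbon, set against the carbon-carbon bond that has to give way. In the calculation, at 25% of the stretch of the path in which the bonds change the electronic energy at B3LYP-D3(BJ)/def2-SVP in the gas phase is 33.5 kcal/mol above the complex of the two partners, with C4-H1 at 2.68 Å (bond order 0.00), C7-N1 at 1.70 Å (0.61), N1-H1 at 1.02 Å (0.89), C4-C7 at 1.57 Å (0.93). The hydrogen at this point can be judged by its two distances, the one to the nitrogen that holds it and the one to the carbon that will receive it.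

As for the sequence of the two new bonds, along the path C7-N1 changes before C4-H1. For the two bonds at the imine carbon, along the path C4-C7 lags behind C7-N1. The two bonds to the hydrogen are treated by the calculation as a pair: along the path N1-H1 and C4-H1 change together.

The position of the saddle point is the next question, and the transition state lies at 70% of the stretch of the path in which the bonds change. Its height on the path's own surface is a 67.0 kcal/mol barrier in electronic energy above the complex of the two partners at B3LYP-D3(BJ)/def2-SVP in the gas phase. A single-point energy on the same geometry yields a 70.8 kcal/mol barrier in electronic energy above the complex of the two partners at ωB97M-V/def2-TZVP//B3LYP-D3(BJ)/def2-SVP in the gas phase.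

Beyond the saddle point the matter of interest is the hydrogen, and with it the separation of the two carbon atoms that were once bonded. Close to the product end, at 98% of the stretch of the path in which the bonds change the electronic energy at B3LYP-D3(BJ)/def2-SVP in the gas phase is 8.0 kcal/mol above the complex of the two partners, with C4-H1 at 1.07 Å (bond order 0.88), C7-N1 at 1.41 Å (1.08), N1-H1 at 1.80 Å (0.04), C4-C7 at 2.69 Å (0.01).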